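At the reactant end of the path, before any bond has started to change, the molecule is a formate ester, `C[C@@H](OC=O)c1c(F)c(F)c(F)c(F)c1F`. The step as drawn is `Fc1c(F)c(F)c([C@@H:6]([CH3:3])[O:1][CH:8]=[O:9])c(F)c1F>>Fc1c(F)c(F)c([CH:6]=[CH2:3])c(F)c1F.[O:1]=[CH:8][OH:9]`. As drawn, from left to right, this step is an ester pyrolysis (syn elimination of an acid from a carboxylic or carbonic ester). The products are pentafluorostyrene, `C=Cc1c(F)c(F)c(F)c(F)c1F`, and formic acid, `O=CO`.

In the reactant, C6 is a saturated benzylic carbon with four different partners: O1 of the ester group, the methyl carbon C3, a ring carbon of the pentafluorophenyl group, and one hydrogen. As drawn it is a stereocentre, and that centre is gone in the styrene, where C6 carries a double bond. C3 carries three hydrogens, of which H3 is the one that moves, and it bears no other substituent. The ester group runs from C6 through O1 to C8, and C8 carries a hydrogen and the carbonyl oxygen O9. The aromatic ring has six carbons: five carry fluorine, and the sixth is bonded to C6, so both ring positions next to that carbon carry fluorine.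

Comparing the two sides shows which bonds must change. H3-C3 breaks and H3-O9 forms, so H3 passes from the methyl carbon to the carbonyl oxygen of the same molecule. C6-O1 breaks, which detaches the formate unit from the benzylic carbon. C3-C6 rises to a double bond, giving the vinyl group on the fluorinated ring. O1-C8 rises to a double bond and C8-O9 drops to a single bond, so the two oxygens of the formate unit trade roles: O1, bonded to two carbons in the reactant, is the carbonyl oxygen of formic acid, and O9, the carbonyl oxygen of the reactant, is its hydroxyl oxygen, bearing H3. Two bonds break and one forms; the other three change their order. C8 keeps its own hydrogen in the same step, and the pentafluorophenyl group stays on C6 on both sides. At the saddle point, the six atoms H3, C3, C6, O1, C8 and O9 form a ring.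

How far a bond has come means the share that it has made of its change in Wiberg bond order between the path's two ends; energies are electronic, at B3LYP-D3(BJ)/def2-SVP, in the gas phase, counted from the minimum at the reactant end of the path. The step has a barrier of 42.2 kcal/mol and a reaction energy of +8.5 kcal/mol. The saddle point has H3-O9 at 1.39 Å (bond order 0.30), H3-C3 at 1.26 Å (bond order 0.53) and C6-O1 at 2.13 Å (bond order 0.28). At the saddle point the three forming and breaking bonds have come 50% of their way on the mean; its class, 68 steps computed alike, has a median of 53%, with eight of ten from 50% to 55%: this step lies at the lower edge of that span, within a point of its end. Halved at the median of their reaction energies, +9.2 kcal/mol, these steps show a median of 52% at the saddle points of the less uphill half and of 54% in the other half: 2 points apart, the less uphill half the less far along, but step by step the tie is weak (a correlation of +0.36 between reaction energy and progress; under +0.50): in this class the two halves do not part clearly; this step is of the less uphill half. Over 116 classes computed alike the classes' saddle points lie at a median of 27% in the most downhill third of the classes, by their median reaction energies (-107.7 kcal/mol to -31.9 kcal/mol), of 40% in the middle third and of 51% in the third at the uphill end (-6.0 kcal/mol to +37.8 kcal/mol); this step's class, at +9.2 kcal/mol, stands in the last third; for related steps textbooks know this direction, the more downhill the earlier the saddle point, as the Hammond postulate. On a next step of this step's class allow for 3 points to either side of the class's median: eight of ten or more of its steps lie within that.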